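Question: which bonds change in the step `C[CH:3]=[C:2]=O.CCO[CH:8]=[CH2:9]>>CCO[C@@H:8]1[C:2](=O)[C@@H:3](C)[CH2:9]1`, and how high is its barrier?

Answer: two bonds have to be made, C3-C9 and C2-C8, and no bond breaks outright. What gives way are two double bonds: C3-C2 drops to a single bond, and C8-C9 drops to a single bond.

The partners are the ketene `C[CH:3]=[C:2]=O` and the enol ether `[CH2:9]=[CH:8]OCC`. In the ketene, C2 is the carbonyl carbon, doubly bonded to its oxygen and to C3, and C3 carries the methyl group and one hydrogen. In the enol ether, C8 carries the ethoxy oxygen and one hydrogen, and C9 is the terminal methylene. The labels fix the pairing: the methyl-bearing carbon C3 joins the methylene carbon C9, and the carbonyl carbon C2 joins the ethoxy-bearing carbon C8.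

The product `CCO[C@H:8]1[CH2:9][C@H:3](C)[C:2]1=O` is a cyclobutanone, a four-membered ring of carbon atoms with a ketone in it. Its ketone carbon C2 has C3 and C8 as neighbours, and C9 links C3 to C8. The carbon-oxygen double bond at C2 stands on both sides of the arrow, and the ethoxy group stays on C8. The methyl group and the ethyl group take no part in the bond changes. C3 and C8 keep one hydrogen each, and C9 keeps two. Each of C3 and C8 carries four different groups in the product, and both stereocentres are drawn with a definite configuration. Nothing is lost: every atom of both partners appears in the product, and no atom bears a formal charge on either side of the arrow.

Each number in a solvent rests on single points at the gas-phase geometries, in electronic energy at B3LYP-D3(BJ)/def2-SVP, and is set against the gas phase; the barrier is counted from the complex of the two partners; up to 0.5 kcal/mol counts as about the same. For the addition of the two partners the calculation finds a barrier of 26.6 kcal/mol in the gas phase. In acetonitrile the conductor-like model lowers the barrier by 3.0 kcal/mol and SMD lowers it by 2.8 kcal/mol. In toluene the conductor-like model lowers the barrier by 1.6 kcal/mol and SMD lowers it by 1.7 kcal/mol. Both partners enter as open-chain molecules, and the ring appears in the product. Of the two solvents in the conductor-like model, acetonitrile gives the lower barrier, by 1.4 kcal/mol. By charge is meant the IAO charge. The labelled atoms are the carbonyl carbon C2 and the methyl-bearing carbon C3 of the ketene and the ethoxy-bearing carbon C8 and the methylene carbon C9 of the enol ether, where C3-C9 and C2-C8 form and C3-C2 and C8-C9 each drop to a single bond. At the transition state the labelled atoms bear 0.44 e less charge, signs aside, than at the reactant end of the path. In every 100 steps computed alike whose labelled atoms bear over 0.10 e less charge, signs aside, at the transition state, acetonitrile in the conductor-like model lowers the barrier in 31, raises it in 33 and leaves it about the same in 36: this step belongs to the 31 with the lower barrier; in SMD acetonitrile lowers this step's barrier.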